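The question is how high the barrier of the step `O=[c:7]1[o:3][c:2](-c2ccc(-c3ccoc3)cc2)[n:9][s:8]1>>O=[C:7]=[O:3].c1cc(-c2ccc([C:2]#[N+:9][S-:8])cc2)co1` stands and what its transition state looks like.

At first sight of the ring the forecaster thought that S8-C7 would be the weaker and longer of the two breaking bonds. The step drawn here, read from left to right, is a loss of carbon dioxide from a 1,3,4-oxathiazol-2-one to a nitrile sulfide. The five ring atoms run C7, O3, C2, N9, S8, with the carbonyl oxygen on C7 and, on C2, a phenyl ring that carries a furan ring in the para position. C2-O3 and S8-C7 break. C7 leaves with its two oxygens as carbon dioxide, and C7-O3 rises to a double bond. C2, N9 and S8 remain as an open chain, drawn with a triple bond between C2 and N9 and a formal negative charge on S8.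

The forecaster reasoned that sulfur would readily tolerate the negative charge developing on it. It expected S8-C7 to be stretched much further at the transition state than C2-O3. The forecaster judged the carbon-oxygen bond to be partly ester-like and stiffer, and it expected that bond to trail. The forecaster pictured one bond nearly gone and the other moderately stretched. It reasoned that the product fragments would not yet be formed at that point. It concluded that the transition state should lie in the middle of the path. The forecaster thought that the aryl group on C2 would lower the barrier modestly through conjugation with the forming nitrile. It judged the furan too remote to matter much. From these thoughts the forecaster inferred one figure for the barrier and one length for each breaking bond.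

Now the calculation. Barriers are counted from the minimum at the reactant end of the path; unless something else is named they are given in free energy (harmonic, 1 atm), in the gas phase, at ωB97M-V/def2-TZVP//B3LYP-D3(BJ)/def2-SVP. The climb comes out as a barrier of 37.6 kcal/mol in free energy (harmonic, 1 atm) above the minimum at the reactant end of the path at ωB97M-V/def2-TZVP//B3LYP-D3(BJ)/def2-SVP in the gas phase. The blind forecast of 30.0 kcal/mol for the barrier in free energy (harmonic, 1 atm) above the minimum at the reactant end of the path at ωB97M-V/def2-TZVP//B3LYP-D3(BJ)/def2-SVP in the gas phase was 7.6 kcal/mol too low. Next comes a reaction energy in free energy (harmonic, 1 atm) between the minima at the two ends of the path at ωB97M-V/def2-TZVP//B3LYP-D3(BJ)/def2-SVP in the gas phase that comes to 11.2 kcal/mol.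

The saddle point on this path has a single imaginary frequency of 405i cm-1. C2-O3 makes up 59% of the stretching of the two breaking bonds in the imaginary mode, and S8-C7 makes up 41% of the stretching of the two breaking bonds in the imaginary mode. The breaking bonds themselves are the next thing to look at. The optimised structures have C2-O3 measuring 1.37 Å at the reactant end of the path, then C2-O3 measuring 2.05 Å at the transition state. The forecast of 1.85 Å for C2-O3 was 0.20 Å too short. For the sulfur-carbon bond the pair is S8-C7 measuring 1.79 Å at the reactant end of the path and S8-C7 measuring 2.19 Å at the transition state. The forecast of 2.45 Å for S8-C7 was 0.26 Å too long.

Bond orders are Wiberg bond orders in the IAO basis and charges are IAO charges, at B3LYP-D3(BJ)/def2-SVP. How far have the two bonds come? The saddle point carries C2-O3 with a bond order of 0.27 at the transition state and S8-C7 with a bond order of 0.53. The two bonds that stay in place carry C2-N9 with a bond order of 2.22 and C7-O3 with a bond order of 1.55. C2-O3 stands at 74% of its change in bond order, and S8-C7 stands at 50% of its change in bond order. C2-O3 is further along than S8-C7 at the transition state. The blind forecast that C2-O3 would trail does not hold. As for the sequence, along the path C2-O3 changes before S8-C7. Along the path the bonds change in one stage. On average the two breaking bonds stand at 62% of their change in bond order at the transition state. The blind forecast that the transition state would be central does not hold: this is a late transition state.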